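What barrier, and what lengths of the two changing bonds at the saddle point, belong to the step `c1cc(ccc1C(F)(F)F)Cn1c(nc2c1cccc2)Nc1[c:7](c(CN)cc(C)c1)[O-:4].C[CH2:6][Br:2]>>C(N)c1[c:7]([O:4][CH2:6]C)c(Nc2nc3ccccc3n2Cc2ccc(C(F)(F)F)cc2)cc(C)c1.[Br-:2]`? The forecaster pictured O4 attacking C6 while the bromide left in one step. It reasoned that the charge on O4 was spread into the ring, which would make this oxygen a much weaker nucleophile than an alkoxide. The forecaster expected further taming from the two ortho groups, and it thought that the bridging amino hydrogen and the aminomethyl group would each make a weak contact to O4. It expected those contacts to be partly weakened as the oxygen lone pair committed to C6, and that would add to the barrier. The forecaster expected the methyl group on C6 to add some cost beside a methyl halide. It concluded that an aryloxide tied up in this way on an ethyl centre should face a higher barrier than a simple alkoxide. For the geometry, the forecaster judged that the step should be not strongly exothermic, and it reasoned that bromide should be only somewhat more stable than the aryloxide as an anion. It reasoned that the transition state should be roughly central to slightly late. It expected C6-Br2 to be stretched there and O4-C6 to remain above its final length.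

In the drawn reactants, O4 bears the formal negative charge and sits on the ring carbon C7, whose two ring neighbours carry the aminomethyl group and the bridging amino group. C6 is the methylene carbon of the bromoethane and carries Br2. As drawn, O4-C6 forms and C6-Br2 breaks. The step is a substitution of halide by an aryloxide. Behind energies and geometries stands OrbMol v2, which is a neural network potential. Barriers count from the partners' complex, as gas-phase electronic energy, where nothing else is named.

How high is the climb? The calculation yields a barrier of 15.2 kcal/mol. The blind guess of 21.0 kcal/mol for the barrier lies 5.8 kcal/mol over the calculated value. The barrier rests on one starting conformer.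

What does the saddle point look like? The charges and the Wiberg bond orders were computed with GFN2-xTB. The optimised structure carries an O4-C6 bond order of 0.31 in the transition state and a C6-Br2 bond order of 0.49. On the ring side of the oxygen it has a C7-O4 bond order of 1.25. The geometry around C6 has O4-C6-Br2 at 159° at the transition state.

Now the lengths. The bond to bromine shows a C6-Br2 length of 1.98 Å in the path's first minimum and C6-Br2 measuring 2.47 Å at the saddle. The forecast of 2.42 Å for C6-Br2 is 0.05 Å shorter than the calculated value. The new bond to oxygen shows O4-C6 at 1.44 Å at the product end of the path and O4-C6 measuring 2.07 Å at the saddle. The guess of 1.98 Å for O4-C6 is 0.09 Å shorter than the calculated value. The potential stands in for ωB97M-V/def2-TZVPD.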